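`O=CC1CC[C:4](=[O+:2][O-:3])CC1`

The bonds to be made and broken lie among the labelled atoms C4, O2 and O3 of `O=CC1CC[C:4](=[O+:2][O-:3])CC1>>O=CC1CC[C:4]2(CC1)[O:2][O:3]2`. The step drawn here, read from left to right, is a closure of a carbonyl oxide to a dioxirane. The bond to be made is C4-O3, and C4-O2 drops to a single bond; the drawing shows no bond broken outright. The reactant is a cyclohexane ring with a formyl group on the ring carbon opposite C4, and C4 carries the carbonyl oxide unit through an exocyclic double bond to O2. O2 bears a formal positive charge, and the terminal oxygen O3, bonded to O2 alone, bears a formal negative charge. The product is an isomer of the reactant: a spiro compound in which C4 is the one atom shared by the six-membered ring and a new three-membered ring of C4, O2 and O3. That three-membered ring is the dioxirane, with two oxygen atoms bonded to each other and both bonded to C4. C4 has three bonded neighbours in the reactant and four in the product, and O3 has one neighbour in the reactant and two in the product. The product is drawn free of formal charges on O2 and O3. The level is B3LYP-D3(BJ)/def2-SVP in the gas phase, for geometries and harmonic frequencies too; throughout this class one molecule becomes another; each reaction energy is the difference between the reactant and the product, each at its lowest located minimum: what the product side has, less what the reactant side has; ideal gases, 1 atm for each species, 298.15 K: so the free energies are defined; the entropy term is the step's change of entropy times minus the temperature, and entropy that is lost gives that term a plus sign. A correction of +1.3 kcal/mol leads from this step's reaction energy of -21.4 kcal/mol in electronic energy to -20.1 kcal/mol in free energy. The entropy term alone comes to +0.9 kcal/mol: as many molecules leave as entered, and what changes is mostly vibration; what is left of the correction, +0.4 kcal/mol, is zero-point energy and thermal enthalpy. Over 17,607 computed steps of every class in which one molecule becomes another (up to 26 non-hydrogen atoms), the corrections centre on a median of +0.1 kcal/mol, with four in five between -1.6 kcal/mol and +3.1 kcal/mol; without a class to go by, the rule by the count of molecules gives the estimate: the electronic reaction energy itself, with a margin of 3.0 kcal/mol. Taken by itself, this class has 32 counted steps with a median correction of +1.1 kcal/mol, and +0.3 kcal/mol to +1.6 kcal/mol holds four in five; this step lies inside that range. Knowing the class sharpens the estimate: add 1.1 kcal/mol to the electronic reaction energy of a further step to reach the one in free energy, margin 0.8 kcal/mol (that range's widest reach from the median: at least four in five of the counted corrections are inside that margin); what the margin covers is the correction's spread, not the error of a reaction energy; a class whose margin is over half of its median (0.8 kcal/mol on 1.1 kcal/mol) settles the correction's sign in four cases of five and leaves its size between +0.3 kcal/mol and +1.6 kcal/mol: the sign carries over, the amount does not. Here the rule by the count of molecules leaves -21.4 kcal/mol as it stands, and the calculation gives -20.1 kcal/mol: a gap of 1.3 kcal/mol, inside that rule's margin of 3.0 kcal/mol. By the class's median, -21.4 kcal/mol plus 1.1 kcal/mol, the estimate for this step is -20.3 kcal/mol: a gap of 0.2 kcal/mol to the computed -20.1 kcal/mol, inside the class's margin of 0.8 kcal/mol; on this step the class's rule is the closer of the two.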